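Two bonds have to be made in `CC(=O)/[CH:6]=[N+:2](\C)[CH2-:7].CO[CH:9]=[CH2:1]>>CO[C@@H:9]1[C@H:6](C(C)=O)[N:2](C)[CH2:7][CH2:1]1`: C6-C9 and C7-C1 are new, and C9-C1 and C6-N2 drop to single bonds. The step drawn here, read from left to right, is a 1,3-dipolar cycloaddition of an azomethine ylide to an alkene. The new bonds join the methylene end C7 to the methylene end C1, and C6, which bears the acetyl group, to C9, which bears the methoxy group. The product `CO[C@H]1CCN(C)[C@H]1C(C)=O` contains a five-membered ring with one nitrogen in it, and that nitrogen keeps its methyl group. The saddle point between the two ends of the path has the endo shape, with the carbonyl of the acetyl group s-cis to the reacting C6-N2 double bond.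

A sceptic wants three things settled before quoting anything. How high is the climb to that saddle point? From which starting point is it counted? And does the number stay the same when the same geometries are taken to another level of theory?

Every number needs a stated convention: energies are given in electronic energy at ωB97M-V/def2-TZVP//B3LYP-D3(BJ)/def2-SVP in the gas phase, unless something else is named, and a barrier is counted from the separated molecules. On that footing, the calculation finds a barrier in electronic energy above the separated molecules at ωB97M-V/def2-TZVP//B3LYP-D3(BJ)/def2-SVP in the gas phase that comes to 7.3 kcal/mol.

Is there a second way to count? For the same saddle point, the climb also comes out as a barrier in electronic energy above the complex of the two partners at ωB97M-V/def2-TZVP//B3LYP-D3(BJ)/def2-SVP in the gas phase that comes to 12.1 kcal/mol.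

How far apart do the two zeros lie where the geometries were optimised? Counted from the complex of the two partners the barrier in electronic energy at B3LYP-D3(BJ)/def2-SVP in the gas phase is 6.9 kcal/mol higher than counted from the separated molecules. The depth of the complex is no sharp number here: in a double-zeta basis close partners borrow each other's basis functions, and that lowers both the complex and the transition state by a few kcal/mol against the separated molecules.

The question of the zero is one thing, and the question of the method is another. The structures can stay exactly as they are while the energy of each is taken anew. What does each level say for the same saddle point? The barrier in electronic energy above the separated molecules in the gas phase, always with the saddle point and the minima on both sides as optimised at B3LYP-D3(BJ)/def2-SVP, comes to 2.4 kcal/mol at B3LYP-D3(BJ)/def2-SVP, 6.1 kcal/mol at B3LYP-D3(BJ)/def2-TZVP, 8.1 kcal/mol at M06-2X/def2-TZVP and 7.3 kcal/mol at ωB97M-V/def2-TZVP. Each shift can be read against the level of the geometries. Going from B3LYP-D3(BJ)/def2-SVP to B3LYP-D3(BJ)/def2-TZVP//B3LYP-D3(BJ)/def2-SVP, in electronic energy in the gas phase, raises the barrier, counted from the separated molecules, by 3.7 kcal/mol. Going from B3LYP-D3(BJ)/def2-SVP to M06-2X/def2-TZVP//B3LYP-D3(BJ)/def2-SVP, in electronic energy in the gas phase, raises the barrier, counted from the separated molecules, by 5.7 kcal/mol.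

One question remains, and it concerns the other end of the path: where does the step lead? The step shows a reaction energy of -34.7 kcal/mol in electronic energy between the minima at the two ends of the path at B3LYP-D3(BJ)/def2-SVP in the gas phase. The path has a reaction energy of -44.2 kcal/mol in electronic energy between the minima at the two ends of the path at ωB97M-V/def2-TZVP//B3LYP-D3(BJ)/def2-SVP in the gas phase.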